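`CCC[C:7]#[N+:8][S-:9].FC(F)(F)[C:1]#[CH:3]`

Both drawings share one partner, `CCC[C:7]#[N+:8][S-:9]`, with a propyl chain on C7 and the row C7, N8, S9. The other partner is a terminal alkyne: C3 carries a hydrogen, and C1 carries the group that varies, a trifluoromethyl group in `C#CC(F)(F)F` and a 4-pyridyl ring in `C#Cc1ccncc1`. The trifluoromethyl member is drawn as `CCC[C:7]#[N+:8][S-:9].FC(F)(F)[C:1]#[CH:3]>>CCC[c:7]1[n:8][s:9][cH:3][c:1]1C(F)(F)F`, and the 4-pyridyl member as `CCC[C:7]#[N+:8][S-:9].c1cc([C:1]#[CH:3])ccn1>>CCC[c:7]1[n:8][s:9][cH:3][c:1]1-c1ccncc1`. C7-C1 forms and S9-C3 forms, so the varied group stands directly on an atom that takes a new bond. Both products are drawn with a five-membered ring.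

The forecaster reasoned that both groups should help, since an electron-poor alkyne would suit this partner. The forecaster thought the trifluoromethyl group would pull on the alkyne through its bonds alone. It reasoned that the 4-pyridyl ring would pull as well and would also be conjugated with the triple bond. It expected any charge building at C1 to spread into the ring. The forecaster expected the 4-pyridyl member to have the lower barrier, and it guessed the gap between the two in figures.

What follows is electronic energy at ωB97M-V/def2-TZVP on geometries from B3LYP-D3(BJ)/def2-SVP in the gas phase wherever nothing else is named, with each barrier counted from the separated molecules. The blind forecast that the 4-pyridyl member would have the lower barrier does not hold: the barrier in electronic energy above the separated molecules at ωB97M-V/def2-TZVP//B3LYP-D3(BJ)/def2-SVP in the gas phase for the trifluoromethyl member, 5.7 kcal/mol, is lower than that for the 4-pyridyl member, 8.4 kcal/mol. On the size of the gap, the blind forecast of 1.5 kcal/mol for the gap by which the 4-pyridyl member would lie below the other, both barriers taken in electronic energy above the separated molecules at ωB97M-V/def2-TZVP//B3LYP-D3(BJ)/def2-SVP in the gas phase, came out 4.2 kcal/mol too large. Swap the trifluoromethyl group on C1 for the 4-pyridyl ring and the barrier in electronic energy above the separated molecules at ωB97M-V/def2-TZVP//B3LYP-D3(BJ)/def2-SVP in the gas phase of the 4-pyridyl member lies 2.7 kcal/mol above that of the trifluoromethyl member.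

Now the transition states, one bond at a time. Bond orders are Wiberg bond orders in the IAO basis, at B3LYP-D3(BJ)/def2-SVP. The varied group hangs on C1, and the bond to ask about next is C7-C1. The two members are about the same in the mean share of their change in bond order that the two forming bonds have made and the share of its change in bond order that C7-C1 has made, all at the transition state. The transition state is early in both members. The other new bond closes at the terminal carbon: S9-C3 stands at 20% of its change in bond order at the transition state of the trifluoromethyl member, and S9-C3 stands at 25% of its change in bond order at the transition state of the 4-pyridyl member.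

How evenly do the bonds change? The synchronicity at the transition state of the 4-pyridyl member, 0.79, is smaller than that at the transition state of the trifluoromethyl member, 0.88.

At the end of the step stand the two drawn products. The reaction energy in electronic energy between the separate, relaxed molecules of the two sides at ωB97M-V/def2-TZVP//B3LYP-D3(BJ)/def2-SVP in the gas phase for the 4-pyridyl member, -84.9 kcal/mol, is higher than that for the trifluoromethyl member, -92.0 kcal/mol.

Last comes the pair of barriers from the method behind the geometries: the barrier in electronic energy above the separated molecules at B3LYP-D3(BJ)/def2-SVP in the gas phase for the 4-pyridyl member, 4.0 kcal/mol, is higher than that for the trifluoromethyl member, 1.0 kcal/mol.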